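`C[C:5]1=[CH:1][CH:10]=[C:4](Cl)[CH2:8][S:7](=O)(=O)[CH2:6]1`

Two methylene carbons, C6 and C8, flank the sulfonyl sulfur S7 in the reaction `C[C:5]1=[CH:1][CH:10]=[C:4](Cl)[CH2:8][S:7](=O)(=O)[CH2:6]1>>C[C:5](/[CH:1]=[CH:10]\[C:4](Cl)=[CH2:8])=[CH2:6].O=[S:7]=O`; C6 has the methyl-bearing C5 as its ring neighbour, and C8 has the chlorine-bearing C4. As drawn, from left to right, this step is a cheletropic loss of sulfur dioxide from a 2,7-dihydrothiepine 1,1-dioxide to a hexa-1,3,5-triene whose middle double bond is cis along the chain. The reactant is a seven-membered ring of six carbons and one sulfur, with ring double bonds C1-C5 and C4-C10 joined through the single bond C10-C1. Each of C1 and C10 carries one hydrogen atom. Two bonds break, C8-S7 and C6-S7, and S7 leaves with its two oxygen atoms as sulfur dioxide. The carbon product is an open chain running C6, C5, C1, C10, C4, C8, with methylene ends at C6 and C8. C1-C5 drops to a single bond, and C4-C10 drops to a single bond. C5-C6 rises to a double bond, C10-C1 rises to a double bond, and C8-C4 rises to a double bond. Barriers are told in electronic energy, at B3LYP-D3(BJ)/def2-SVP; the zero of every barrier is the reactant at its lowest located minimum; a solvent model enters by single points alone, on the geometries optimised in the gas phase. The barrier of this step is 20.1 kcal/mol in the gas phase, 20.5 kcal/mol in a conductor-like polarizable continuum model of toluene; that makes a shift of +0.4 kcal/mol. In the class as counted, 137 steps, a median shift of +0.6 kcal/mol is found, and a span of +0.1 kcal/mol to +0.8 kcal/mol for eight of ten; this step is one of the counted; it lies within that span. With a further step of the class in view, the estimate of the barrier in the conductor-like model of toluene is the value in the gas phase plus 0.6 kcal/mol, in most cases within 0.5 kcal/mol (so far does the span reach from its median); what the margin covers is the shift's spread among the counted steps, not a model's error; the margin of this class is larger than half of its median shift (0.5 kcal/mol against 0.6 kcal/mol): in eight of ten counted steps the barrier shifts the same way, by +0.1 kcal/mol at one end and +0.8 kcal/mol at the other. This step's barrier by the rule is 20.1 kcal/mol plus 0.6 kcal/mol, which is 20.7 kcal/mol; computed in the conductor-like model of toluene, the barrier is 20.5 kcal/mol, a distance of 0.2 kcal/mol, inside the margin; had nothing been added, 0.4 kcal/mol would lie between the two.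

How often such an estimate holds was counted on some computed cases of the class; for further cases it may hold less often.

With the geometries unchanged, a better level, ωB97M-V/def2-TZVP, gives this step a gas-phase barrier of 37.1 kcal/mol.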